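Take the reaction as drawn and look at what sits on and next to its reacting atoms: `C=CC[N+:3](=[CH2:1])[O-:7].COC(=O)O[CH:5]=[CH2:8]>>C=CC[N:3]1[CH2:1][C@@H:5](OC(=O)OC)[CH2:8][O:7]1`. You have two molecules on the left. In the one with the formal charges, N3 carries the plus and O7 the minus, and N3 also bears an allyl group, joined through its methylene carbon. C1, doubly bonded to N3, is a methylene end, with two hydrogens and no other group. In the second molecule, C8 is also a methylene end with two hydrogens. C5, the other carbon of that double bond, carries one hydrogen and an oxygen, and this oxygen belongs to a methyl carbonate group: from C5 you walk through it to the carbonyl carbon, and on through a second oxygen to the methyl group. So the one substituent on the alkene stands on C5, and C8 has none.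

The step drawn here, read from left to right, is a 1,3-dipolar cycloaddition of a nitrone to an alkene.

What has to change to get from left to right? Two bonds form. C1-C5 is a new bond, and it joins the carbon of the nitrone to the substituted carbon of the alkene. O7-C8 is a new bond, and it joins the oxygen of the nitrone to the unsubstituted carbon. C1-N3 drops to a single bond, and C5-C8 drops to a single bond. N3-O7 is drawn as a single bond on both sides of the arrow. Nothing is drawn as breaking.

And what do you get on the right? You get one neutral molecule with a five-membered ring of one nitrogen, one oxygen and three carbons. Walk round it from N3: C1, C5, C8, O7, and back to N3. The formal charges are gone. The allyl group still stands on N3, and its double bond is drawn the same on both sides. The methyl carbonate group still stands on C5, which now lies between C1 and C8 and also holds its hydrogen. That makes C5 a stereocentre, drawn with one configuration.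

What does the saddle point between these ends look like? There the reacting atoms form a ring of five atoms, and the arrangement is endo.

Counted from the complex of the two partners, the energies are electronic, at B3LYP-D3(BJ)/def2-SVP in the gas phase; how far a bond has come is measured by the share made of its change in Wiberg bond order from end to end of the path. 13.3 kcal/mol up to the saddle point, -24.8 kcal/mol from end to end of the path. The saddle point in numbers: C1-C5 2.12 Å (bond order 0.42) and O7-C8 2.12 Å (bond order 0.37). There the two forming bonds have come 39% of their way on the mean; in its class, 415 steps computed alike, the median is 39% and eight of ten lie between 30% and 42%: this step lies inside that span. Halved at the median of their reaction energies, -20.9 kcal/mol, these steps show a median of 37% at the saddle points of the more downhill half and of 41% in the other half: in this class the bonds have come less far at the saddle points of the more downhill steps; this step is of the more downhill half. Three classes, computed alike and ordered by their median reaction energies, each with that median and, behind it, the median of how far the bonds have come at its saddle points: 45 steps of the kind an addition of a singlet carbene to an alkyne (a cyclopropene forms): -66.8 kcal/mol, 26%; this step's own class, 415 steps: -20.9 kcal/mol, 39%; 408 steps of the kind a cheletropic loss of sulfur dioxide from a 3-sulfolene to a diene: +1.1 kcal/mol, 54%. On a next step of this step's class allow for 9 points to either side of the class's median: eight of ten or more of its steps lie within that; less far the more downhill that next step is. At the more reliable ωB97M-V/def2-TZVP the median reaction energy for the cheletropic loss of sulfur dioxide from a 3-sulfolene to a diene would be about +14 kcal/mol in place of +1.1 kcal/mol.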